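Student: What does this step do to its atoms, and how far apart do its two reaction energies lie?

Tutor: Take the step as drawn, `C[c:8]1nc[cH:3][n:2][n:9]1.Cl[C:1]#[CH:6]>>C[c:8]1nc[cH:3][cH:6][c:1]1Cl.[N:2]#[N:9]`, and begin with what sits at the reacting atoms. On the ring, a methyl group stands on C8, next to the ring nitrogen N9, and C3 carries a hydrogen, next to the ring nitrogen N2. On the alkyne, chlorine stands on C1 and hydrogen on C6. The step drawn here, read from left to right, is a Diels-Alder reaction of a triazine or pyridazine with an alkyne in which dinitrogen leaves in the same kinetic step. From the saddle point the path followed at this level leads down to the aromatic ring and dinitrogen and passes the bicyclic adduct's geometry without stopping at a minimum. On the left, `C[c:8]1nc[cH:3][n:2][n:9]1` is a triazine, a six-membered ring with three nitrogen atoms, and `[CH:6]#[C:1]Cl` is an alkyne with one chlorine atom. On the right, `C[c:8]1nc[cH:3][cH:6][c:1]1Cl` is a pyridine ring with its methyl group and chlorine atom on neighbouring carbons, and `[N:2]#[N:9]` is dinitrogen. New on the product side are C8-C1 and C3-C6, which tie the two alkyne carbons into the ring in place of N9 and N2. Gone are C8-N9 and N2-C3, the two ring bonds that held the nitrogen pair. N9-N2, a ring bond in the triazine, is the triple bond of dinitrogen on the product side. C1-C6, the triple bond of the alkyne, is a ring bond of the pyridine. Geometries, harmonic frequencies and energies are all computed at B3LYP-D3(BJ)/def2-SVP in the gas phase; in this class two molecules become two others; each reaction energy is the difference between the separate, relaxed molecules of the two sides: what the product side has, less what the reactant side has; 298.15 K, every species an ideal gas at 1 atm. A correction of +2.5 kcal/mol leads from this step's reaction energy of -105.5 kcal/mol in electronic energy to -103.0 kcal/mol in free energy. By itself the entropy term is +1.6 kcal/mol: no molecule is gained or lost, so little free motion is traded for vibration or back; zero-point energy and thermal enthalpy make up the other +0.9 kcal/mol of the correction. Taking every class together, over 2,071 computed steps in which two molecules become two others, none larger than 23 non-hydrogen atoms, the corrections centre on a median of +1.9 kcal/mol, with four in five between +0.1 kcal/mol and +3.7 kcal/mol; without a class to go by, the estimate is the electronic reaction energy plus 1.9 kcal/mol, give or take 1.8 kcal/mol. A step run backwards has the opposite correction, though, so that estimate holds only for steps like those counted. +3.9 kcal/mol is the median correction of 156 counted steps of this one class; four in five of them lie from +2.1 kcal/mol to +4.9 kcal/mol; this step lies inside that range. With the class known, add 3.9 kcal/mol to a further step's electronic reaction energy to get the one in free energy, with a margin of 1.8 kcal/mol, that range's farthest reach from its median; it is the correction's spread that the margin measures: how accurate the reaction energy is at this level is another matter. Worked on this step, the rule by the count of molecules gives -103.6 kcal/mol; computed: -103.0 kcal/mol; 0.6 kcal/mol apart, inside the count's margin of 1.8 kcal/mol. The class's rule on this step: -105.5 kcal/mol plus 3.9 kcal/mol gives -101.6 kcal/mol, 1.4 kcal/mol from the computed -103.0 kcal/mol, inside the class's margin of 1.8 kcal/mol; of the two the rule by the count of molecules lands nearer.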